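The formyl member: `C/[C:1](C1OCCO1)=[S+:6]\[O-:9].O=C[CH:7]=[CH2:3]>>C[C@@:1]1(C2OCCO2)[S:6][O:9][CH2:3][C@H:7]1C=O`. The trifluoromethyl member: `C/[C:1](C1OCCO1)=[S+:6]\[O-:9].FC(F)(F)[CH:7]=[CH2:3]>>C[C@:1]1(C2OCCO2)[S:6][O:9][CH2:3][C@@H:7]1C(F)(F)F`. As drawn, from left to right, either reaction is a 1,3-dipolar cycloaddition of a sulfine (a thiocarbonyl oxide) to an alkene.

Single change between the two structures: the group on C7, a formyl group in the formyl member and a trifluoromethyl group in the trifluoromethyl member. The sulfine is the same molecule in both. Note to self on its layout: C1 carries a methyl group and a dioxolane ring, attached through the ring's acetal carbon, and C1 is double-bonded to S6, which bears the formal positive charge. O9 sits on S6 and bears the formal negative charge. The alkene partner is terminal: C3 is the methylene end, and C7 holds one hydrogen and the varied group.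

Two bonds form in both members: C1-C7 and O9-C3. C1-S6 drops to a single bond, and C7-C3 drops to a single bond. No atom leaves either molecule. The varied group sits directly on C7, an atom that gains a bond, and its own atoms form no new bond.

The products are oxathiolanes, with no formal charges. The five ring atoms are C1, S6, O9, C3 and C7, so sulfur and oxygen are neighbours in the ring. C1 is now a quaternary stereocentre with its methyl group and intact dioxolane ring. C7 is a stereocentre with its hydrogen and the varied group. C3 is a ring methylene bonded to O9.

Gaps of 1.0 kcal/mol or less are left uncalled; each structure is optimised at B3LYP-D3(BJ)/def2-SVP, and the harmonic frequencies are computed on it at the same level; the level B3LYP-D3(BJ)/def2-SVP and the gas phase hold for every barrier here; for either member a barrier is the height above the separated molecules; a free energy here means 298.15 K and an ideal gas at 1 atm for every molecule; the free energy, unlike the electronic energy, counts that two separate molecules give up free motion to reach one saddle point. The members are compared by their exo transition states, and the endo ones are left out. The barriers in electronic energy are 8.8 kcal/mol for the formyl member and 12.8 kcal/mol for the trifluoromethyl member: the formyl member has the lower one, by 4.0 kcal/mol. In free energy the barrier is 24.1 kcal/mol for the formyl member and 28.0 kcal/mol for the trifluoromethyl member; the formyl member's is the lower by 3.9 kcal/mol. Between electronic energy and free energy the two barriers move by +15.3 kcal/mol (the formyl member) and +15.2 kcal/mol (the trifluoromethyl member); taken as the trifluoromethyl member's barrier less the formyl member's, the gap is +4.0 kcal/mol in electronic energy and +3.9 kcal/mol in free energy, a move of 0.1 kcal/mol. Over 436 counted pairs, made of 356 reactions of this class, the sizes of the moves have these medians: 14.8 kcal/mol for a barrier, 0.4 kcal/mol for a gap; for eight of ten gaps the move is 0.8 kcal/mol or less; of the 297 pairs whose gap is called in electronic energy, the order is kept in free energy by 245, turned round by none and too close to call for 52; this pair is one of those counted. Should a further pair of this class come up, take the gap in electronic energy as the estimate of the gap in free energy, usually to within 0.8 kcal/mol; the barriers themselves move at least twice as far: 14.8 kcal/mol in the median against 0.4 kcal/mol; these numbers leave aside how near the harmonic treatment comes to the truth. Here the gap moves by 0.1 kcal/mol and so lies within the 0.8 kcal/mol that eight of ten keep; the pair's order holds: the formyl member has the lower barrier in electronic energy and in free energy.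

How often such an estimate holds was counted on some computed cases of the class; for further cases it may hold less often.

The def2-SVP basis is too small for the bonds of oxidised sulfur. On the same geometries the more reliable ωB97M-V/def2-TZVP gives electronic barriers of 20.6 kcal/mol for the formyl member and 24.8 kcal/mol for the trifluoromethyl member.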